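A: Here are the two reactants, `O=[c:4]1[o:3][c:6](-c2ccccc2F)[n:8][n:2]1C1CC1` and `O=[c:4]1[o:3][c:6](-c2cccc([N+](=O)[O-])c2)[n:8][n:2]1C1CC1`. Each is a five-membered ring. A cyclopropyl group stands on N2, an aryl group stands on C6, and C4 carries a carbonyl oxygen.

B: Which bonds go?

A: For the 2-fluorophenyl member the reaction as drawn is `O=[c:4]1[o:3][c:6](-c2ccccc2F)[n:8][n:2]1C1CC1>>O=[C:4]=[O:3].Fc1ccccc1[C:6]#[N+:8][N-:2]C1CC1`. C6-O3 breaks and N2-C4 breaks, in the same step. Carbon dioxide leaves with C4 and O3, and C4-O3 rises to a double bond. C6, N8 and N2 stay behind as an open chain on the aryl group, and C6-N8 rises to a triple bond.

B: And what differs between the two members?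

A: The aryl group on C6: 2-fluorophenyl in one, 3-nitrophenyl in the other. C6 is an atom that loses a bond. The fluorine and the nitro group sit out on the aryl ring, away from the reacting atoms. The fluorine stands next to the attachment carbon, and the nitro group stands one position beyond that.

B: What would one expect from the structures alone?

A: The forecaster pictured C6 growing electron-poor as the ring opens. A group feeding density toward C6 should ease that, and a purely withdrawing group should raise the barrier. The forecaster reasoned that the nitro group would act almost purely by withdrawal. The fluorine would withdraw too, but its lone pairs should push density back onto the attachment carbon. The forecaster expected the 2-fluorophenyl member to have the lower barrier, and it guessed a figure for the gap.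

B: And the barriers?

A: Here the setting, unless another is named: electronic energy, ωB97M-V/def2-TZVP//B3LYP-D3(BJ)/def2-SVP, the gas phase, with a barrier measured from the minimum at the reactant end of the path. The blind forecast that the 2-fluorophenyl member would have the lower barrier holds: the barrier in electronic energy above the minimum at the reactant end of the path at ωB97M-V/def2-TZVP//B3LYP-D3(BJ)/def2-SVP in the gas phase for the 2-fluorophenyl member, 59.9 kcal/mol, is lower than that for the 3-nitrophenyl member, 63.2 kcal/mol. As to the size of the gap, the blind forecast of 1.2 kcal/mol for the gap by which the 2-fluorophenyl member would lie below the other, both barriers taken in electronic energy above the minimum at the reactant end of the path at ωB97M-V/def2-TZVP//B3LYP-D3(BJ)/def2-SVP in the gas phase, came out 2.1 kcal/mol too small.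

B: Put the two members side by side for me.

A: Set member against member, and the barrier in electronic energy above the minimum at the reactant end of the path at ωB97M-V/def2-TZVP//B3LYP-D3(BJ)/def2-SVP in the gas phase of the 3-nitrophenyl member lies 3.3 kcal/mol above that of the 2-fluorophenyl member.

B: Now the transition states. C6 carries the varied group, so how does C6-O3 stand against N2-C4 in each member?

A: A word on terms: by bond order is meant the Wiberg bond order in the IAO basis, by charge the IAO charge, at B3LYP-D3(BJ)/def2-SVP. At the transition state of the 2-fluorophenyl member, C6-O3 is further along than N2-C4. Likewise, at the transition state of the 3-nitrophenyl member, C6-O3 is further along than N2-C4. On the position along the path, the transition state is late in both members.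

B: What about the bonds and charges, member against member?

A: The two members are about the same in the share of its change in bond order that C6-O3 has made, the share of its change in bond order that N2-C4 has made, the charge on C6, the charge on N2, the charge on C4 and the charge on O3, all at the transition state.

B: Where does the step end?

A: The reaction energy in electronic energy between the minima at the two ends of the path at ωB97M-V/def2-TZVP//B3LYP-D3(BJ)/def2-SVP in the gas phase for the 3-nitrophenyl member, 47.5 kcal/mol, is higher than that for the 2-fluorophenyl member, 46.1 kcal/mol.

B: What do the barriers look like at the level used for the geometries?

A: The 2-fluorophenyl member shows a 53.5 kcal/mol barrier in electronic energy above the minimum at the reactant end of the path at B3LYP-D3(BJ)/def2-SVP in the gas phase for the 2-fluorophenyl member. Beside it, the 3-nitrophenyl member shows a 56.2 kcal/mol barrier in electronic energy above the minimum at the reactant end of the path at B3LYP-D3(BJ)/def2-SVP in the gas phase for the 3-nitrophenyl member.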